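`c1ccc([N-:6][N+:3]#[CH:9])cc1.Fc1cc(F)cc([C:4]#[N:7])c1`

What does putting a chlorine in place of the hydrogen on C9 do to this ring-forming reaction?

Let us begin with the drawings, and read them patiently. The hydrogen member is `c1ccc([N-:6][N+:3]#[CH:9])cc1.Fc1cc(F)cc([C:4]#[N:7])c1>>Fc1cc(F)cc(-[c:4]2[n:6](-c3ccccc3)[n:3][cH:9][n:7]2)c1`, and the chloro member is `Cl[C:9]#[N+:3][N-:6]c1ccccc1.Fc1cc(F)cc([C:4]#[N:7])c1>>Fc1cc(F)cc(-[c:4]2[n:6](-c3ccccc3)[n:3][c:9](Cl)[n:7]2)c1`. In both, one partner is a chain of three atoms, C9, N3 and N6, with the phenyl group on N6. The other partner is a cyano group, C4 and N7, with a ring bearing two fluorine atoms on C4. Two bonds form, C9-N7 and N6-C4, and a ring of five atoms closes. The one group that varies sits directly on C9, an atom that gains a bond. N3 stands between C9 and N6, which puts N6 at the other end of the chain from the change.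

That gives us some questions to carry along. How high is the barrier with each group? What happens at C9-N7, the bond at the changed carbon? What happens at N6-C4, at the other end? Where does each reaction finish?

Energies come with a convention: the setting, unless another is named: electronic energy, ωB97M-V/def2-TZVP//B3LYP-D3(BJ)/def2-SVP, the gas phase, with a barrier measured from the separated molecules. For the barrier, going from the hydrogen member to the chloro member lowers the barrier in electronic energy above the separated molecules at ωB97M-V/def2-TZVP//B3LYP-D3(BJ)/def2-SVP in the gas phase by 1.8 kcal/mol, from 7.2 kcal/mol to 5.4 kcal/mol.

Now we look at each transition state, and a definition comes in handy here: by bond order is meant the Wiberg bond order in the IAO basis, by charge the IAO charge, at B3LYP-D3(BJ)/def2-SVP. On the position along the path, the transition state is early in both members.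

The group sits on C9. The bond to ask about now is C9-N7. In the calculation, C9-N7 at the transition state of the hydrogen member, 2.06 Å, is shorter than that bond at the transition state of the chloro member, 2.10 Å.

Then we move to the other end of the chain, and to the atoms of the cyano group. Here the two members are about the same in the N6-C4 distance, the charge on N6, the charge on N7 and the charge on C4, all at the transition state.

Each member also lets us set its two new bonds side by side: C9-N7 at the transition state of the hydrogen member, 2.06 Å, is shorter than N6-C4, 2.39 Å, and C9-N7 at the transition state of the chloro member, 2.10 Å, is shorter than N6-C4, 2.40 Å.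

What charge does the carbon carrying the group have? At that atom, the charge on C9 at the transition state of the chloro member, 0.03 e, is more positive than that at the transition state of the hydrogen member, -0.03 e.

Where does each reaction finish, once the ring is closed? The reaction energy in electronic energy between the separate, relaxed molecules of the two sides at ωB97M-V/def2-TZVP//B3LYP-D3(BJ)/def2-SVP in the gas phase for the hydrogen member, -83.6 kcal/mol, is higher than that for the chloro member, -89.3 kcal/mol.

The geometry calculation carries barriers of its own, and the barrier in electronic energy above the separated molecules at B3LYP-D3(BJ)/def2-SVP in the gas phase for the hydrogen member, 3.3 kcal/mol, is higher than that for the chloro member, 1.0 kcal/mol.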